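Start with the bonds, and read them off this reaction: `CC(=O)c1ccc([C:6]#[N+:3][CH-:2][C:5](C2CC2)=[O:4])cc1>>CC(=O)c1ccc(-[c:6]2[n:3][cH:2][c:5](C3CC3)[o:4]2)cc1`. Which bonds have to be made and broken? C6-O4 forms, and that closes the ring; no bond is drawn as breaking. C5-O4 drops to a single bond. C2-C5 gains double-bond character. C6-N3 is drawn triple on the left and stands in the ring on the right. As drawn, from left to right, this step is a ring closure of a C-acyl nitrile ylide to an oxazole.

Where do the structures of the path come from? The saddle point and the minima on both sides were optimised at B3LYP-D3(BJ)/def2-SVP in the gas phase, and each other level you meet today is a single point on those structures. Two questions lie open. How high is the barrier to closing C6-O4? And how far does that number differ from level to level? Energies are given in electronic energy at B3LYP-D3(BJ)/def2-SVP in the gas phase and a barrier is counted from the reactant at its lowest located minimum, unless something else is named.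

You will hear the shifts before the barriers themselves, one level at a time. What happens when you keep the functional and change the basis set? With B3LYP-D3(BJ)/def2-SVP as the reference, B3LYP-D3(BJ)/6-31G(d)//B3LYP-D3(BJ)/def2-SVP moves the barrier, counted from the reactant at its lowest located minimum, by no more than 0.7 kcal/mol, in electronic energy in the gas phase: the two values count as about the same. Now try another basis set with that same functional. With B3LYP-D3(BJ)/def2-SVP as the reference, B3LYP-D3(BJ)/def2-TZVP//B3LYP-D3(BJ)/def2-SVP moves the barrier, counted from the reactant at its lowest located minimum, by no more than 0.3 kcal/mol, in electronic energy in the gas phase: the two values count as about the same. And when you change the functional as well, what happens then? With B3LYP-D3(BJ)/def2-SVP as the reference, M06-2X/6-311+G(d,p)//B3LYP-D3(BJ)/def2-SVP moves the barrier, counted from the reactant at its lowest located minimum, by no more than 1.0 kcal/mol, in electronic energy in the gas phase: the two values count as about the same. One level remains, and it pairs that new functional with another basis set. With B3LYP-D3(BJ)/def2-SVP as the reference, M06-2X/def2-TZVP//B3LYP-D3(BJ)/def2-SVP gives a barrier, counted from the reactant at its lowest located minimum, that is 1.4 kcal/mol higher, in electronic energy in the gas phase.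

Now for the barriers themselves, taken in the same order of levels, with the geometry's own level at the head. Keeping the structures of the saddle point and of the minima on both sides as B3LYP-D3(BJ)/def2-SVP gave them, the barrier in electronic energy above the reactant at its lowest located minimum in the gas phase is 1.1 kcal/mol at B3LYP-D3(BJ)/def2-SVP, 0.4 kcal/mol at B3LYP-D3(BJ)/6-31G(d), 1.4 kcal/mol at B3LYP-D3(BJ)/def2-TZVP, 2.1 kcal/mol at M06-2X/6-311+G(d,p) and 2.5 kcal/mol at M06-2X/def2-TZVP.

What about the energy of the whole step, from the open chain to the closed ring? At the geometry's own level you have a reaction energy of -38.2 kcal/mol in electronic energy between the reactant and the product, each at its lowest located minimum at B3LYP-D3(BJ)/def2-SVP in the gas phase. The first change of basis set brings a reaction energy of -40.3 kcal/mol in electronic energy between the reactant and the product, each at its lowest located minimum at B3LYP-D3(BJ)/6-31G(d)//B3LYP-D3(BJ)/def2-SVP in the gas phase. The next single point gives a reaction energy of -36.1 kcal/mol in electronic energy between the reactant and the product, each at its lowest located minimum at B3LYP-D3(BJ)/def2-TZVP//B3LYP-D3(BJ)/def2-SVP in the gas phase. Over at the other functional, you read a reaction energy of -44.0 kcal/mol in electronic energy between the reactant and the product, each at its lowest located minimum at M06-2X/6-311+G(d,p)//B3LYP-D3(BJ)/def2-SVP in the gas phase. The final level closes the series with a reaction energy of -43.8 kcal/mol in electronic energy between the reactant and the product, each at its lowest located minimum at M06-2X/def2-TZVP//B3LYP-D3(BJ)/def2-SVP in the gas phase.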